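Student: In `C[N:4]([C:1](C(F)F)=[O:3])[Si:7](C)(C)C>>C/[N:4]=[C:1](\C(F)F)[O:3][Si:7](C)(C)C`, which bonds have to be made and broken, and what stands on each side of the arrow?

Tutor: Si7-O3 is the new bond on the product side, and Si7-N4 is lost. The step drawn here, read from left to right, is a 1,3-shift of a silyl group from nitrogen to oxygen. The left-hand molecule is a silylated amide. Its nitrogen, N4, has three partners: a methyl group, the carbonyl carbon C1 and Si7, the silicon of a trimethylsilyl group. C1 carries O3 by a double bond, N4 by a single bond, and a difluoromethyl group, whose carbon holds two fluorines and one hydrogen. O3 in this molecule is bonded to C1 alone. The right-hand molecule is a silyl imidate, an isomer of the left-hand one. Here O3 has two partners, C1 and Si7, and Si7 carries three methyl groups beside O3. N4 has two partners, its methyl group and C1. N4-C1 rises to a double bond, and C1-O3 drops to a single bond. C1 on this side has N4, O3 and the difluoromethyl group as its partners, and the silicon is bonded to oxygen with nitrogen left bare of silicon.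

Only the level of the energy changes: the geometries are those of B3LYP-D3(BJ)/def2-SVP; electronic energies in the gas phase are used throughout; each reaction energy is taken between the reactant and the product, each at its lowest located minimum. From B3LYP-D3(BJ)/def2-SVP to ωB97M-V/def2-TZVP this step's reaction energy goes from 4.4 kcal/mol to 2.7 kcal/mol; the shift is -1.7 kcal/mol. Among the 198 steps counted for this class, the median shift is -1.7 kcal/mol, with eight of ten between -2.9 kcal/mol and -1.3 kcal/mol; among those counted, this step lies inside that span. With a further step of this class in hand, take 1.7 kcal/mol off the value at B3LYP-D3(BJ)/def2-SVP, and the result estimates its reaction energy at ωB97M-V/def2-TZVP, usually to within 1.2 kcal/mol, that span's farthest reach from its median; that margin is on the change of level alone. On this step 4.4 kcal/mol less 1.7 kcal/mol gives 2.7 kcal/mol, which is the value computed at ωB97M-V/def2-TZVP to the tenth.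

How often such an estimate holds was counted on some computed cases of the class; for further cases it may hold less often.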